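The groups at the reacting atoms can be read from the reaction as drawn, `CC[C:6]#[N+:2][CH2-:1].C[C:8]([N+](=O)[O-])=[CH2:3]>>CC[C:6]1=[N:2][CH2:1][CH2:3][C@@:8]1(C)[N+](=O)[O-]`. The step drawn here, read from left to right, is a 1,3-dipolar cycloaddition of a nitrile ylide to an alkene. In the ylide `CC[C:6]#[N+:2][CH2-:1]`, an ethyl group sits on C6, and C6 is triply bonded to N2. N2 carries a formal positive charge, has no substituent of its own and is singly bonded to C1, a methylene end with a formal negative charge. C6 and C1 are thus the two ends of a three-atom unit, with N2 between them. In the alkene `C[C:8]([N+](=O)[O-])=[CH2:3]`, C8 carries a methyl group and a nitro group, while C3 is a methylene end bearing two hydrogens. The two alkene carbons therefore differ in what they carry: all the substitution stands on C8. The nitro group has its own pair of formal charges, on its nitrogen and on one oxygen, and these are drawn alike on both sides of the reaction. The ends pair up as labelled: C6, with its ethyl group, meets C8, with its methyl and nitro groups, and the methylene end C1 meets the methylene end C3. Two bonds form, C6-C8 and C1-C3, and C8-C3 drops to a single bond. The product `CC[C:6]1=[N:2][CH2:1][CH2:3][C@@:8]1(C)[N+](=O)[O-]` holds a new five-membered ring made of C6, N2, C1, C3 and C8. The ring contains a carbon-nitrogen double bond at C6, which still bears the ethyl group, and C8 is now a quaternary centre, drawn with one configuration, that bears the methyl and nitro groups. On geometries from B3LYP-D3(BJ)/def2-SVP throughout: electronic energies in the gas phase, with barriers from the complex of the two partners. The two molecules first bind to a complex that lies 8.7 kcal/mol below them at B3LYP-D3(BJ)/def2-SVP; the saddle point lies above that complex and 5.6 kcal/mol below the separated molecules: hence the barriers here count from the complex. One caution: in a basis of this size each partner borrows the other's basis functions once the two are close, which lowers the complex and the transition state by a few kcal/mol against the separated molecules (basis-set superposition). At B3LYP-D3(BJ)/def2-SVP this step's barrier is 3.1 kcal/mol, at B3LYP-D3(BJ)/def2-TZVP 2.6 kcal/mol: a move by -0.5 kcal/mol. Eight of ten of the 193 steps of its class computed alike show a move between -0.3 kcal/mol and +0.7 kcal/mol, with a median of +0.3 kcal/mol: this step lies under the lower end of that span. Between B3LYP-D3(BJ)/def2-SVP and B3LYP-D3(BJ)/def2-TZVP the class's median move is small, +0.3 kcal/mol: on a next step of this class computed alike it is the allowance that counts: 0.6 kcal/mol around the barrier at B3LYP-D3(BJ)/def2-SVP with the median added, as in eight of ten or more of these steps. On this step itself 3.1 kcal/mol with the median added gives 3.4 kcal/mol, 0.8 kcal/mol from the 2.6 kcal/mol at B3LYP-D3(BJ)/def2-TZVP: outside that allowance; taken as it is, the barrier at B3LYP-D3(BJ)/def2-SVP misses that at B3LYP-D3(BJ)/def2-TZVP by 0.5 kcal/mol; this step is itself among the 193 steps counted.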